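`[CH:1]#[N+:6][CH2-:3].C1CC1[N:7]=[CH2:4]>>C1CC1[N:7]1[CH2:3][N:6]=[CH:1][CH2:4]1`

`C[C:1]#[N+:6][CH2-:3].C1CC1[N:7]=[CH2:4]>>C[C:1]1=[N:6][CH2:3][N:7](C2CC2)[CH2:4]1`

Taken from left to right as drawn, each of the two reactions is a 1,3-dipolar cycloaddition of a nitrile ylide to an imine.

The hydrogen member and the methyl member start from the same imine: a methylene carbon, C4, double-bonded to N7, which carries a cyclopropyl group. On the left-hand side of each member this imine stands beside a nitrile ylide, a chain of three atoms: C1 triple-bonded to N6, and N6 joined to C3, a methylene carbon. N6 carries a formal plus charge and C3 a formal minus charge. On the right-hand side of each member stands one molecule, a five-membered ring of C1, N6, C3, N7 and C4. Two bonds form: C1-C4 and C3-N7. The C4-N7 double bond drops to a single bond, the triple bond at C1 is a double bond in the ring, and the formal charges are gone. In the hydrogen member C1 carries a hydrogen; in the methyl member it carries a methyl group. That one group sits directly on C1, an atom whose bonds change, on both sides of the reaction.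

Neither the level nor the medium changes: each number is a reaction energy at B3LYP-D3(BJ)/def2-SVP in the gas phase; the four numbers rest on the structures optimised at B3LYP-D3(BJ)/def2-SVP, on which the harmonic frequencies are computed at the same level; reaction energies are ranked with their signs, the more negative being the lower, and not ranked at 1.0 kcal/mol or less apart; one definition serves both members: right-hand side less left-hand side, taken between the separate, relaxed molecules of the two sides; free energy is meant at 298.15 K, with each molecule as an ideal gas at 1 atm; a product that is one molecule has less free motion than the two reactants had, and only the free energy counts that loss of entropy.

The hydrogen member has a reaction energy of -61.7 kcal/mol in electronic energy, the methyl member one of -63.5 kcal/mol, so that the methyl member lies 1.8 kcal/mol lower.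

The hydrogen member's reaction energy in free energy amounts to -43.2 kcal/mol, the methyl member's to -44.7 kcal/mol: the methyl member is lower in reaction energy by 1.5 kcal/mol.

The difference, the methyl member's reaction energy less the hydrogen member's, is what a formal exchange would cost or give: the methyl member's reaction forwards together with the hydrogen member's backwards.

As the kind of energy changes, the hydrogen member's reaction energy shifts by +18.5 kcal/mol, the methyl member's by +18.8 kcal/mol; the difference was -1.8 kcal/mol and becomes -1.5 kcal/mol: a change of 0.3 kcal/mol.

Within the class (41 counted pairs from 41 reactions), the median shift of a reaction energy is 19.2 kcal/mol in size, the median change of a difference 0.3 kcal/mol; eight in ten differences change by 0.5 kcal/mol or less; for the 35 pairs that can be ranked in electronic energy, the ranking in free energy is the same in 32, reversed in none and too close to call in 3; this pair was itself counted for the class.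

On a further pair from this class, the difference in free energy can be put equal to the one in electronic energy, a rule that is off by 0.5 kcal/mol or less eight times out of ten; the ranking is kept in 32 of 35 ranked pairs; single reaction energies are shifted at least twice as much, 19.2 kcal/mol against 0.3 kcal/mol in the median; agreement between the two settings is counted; the accuracy of the harmonic treatment is a separate matter.

This pair's own difference changes by 0.3 kcal/mol between the two settings, within the rule's 0.5 kcal/mol; the ranking is the same both times: the methyl member lies lower in electronic energy and in free energy.

How often such an estimate holds was counted on some computed cases of the class; for further cases it may hold less often.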